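`CC(=O)[N-:2]/[N+:8](C)=[N:6]/C.COC(=O)[CH:1]=[CH2:4]>>COC(=O)[C@H:1]1[N:6](C)[N:8](C)[N:2](C(C)=O)[CH2:4]1`

`CC(=O)[N-:2]/[N+:8](C)=[N:6]/C.CO[CH:1]=[CH2:4]>>CO[C@H:1]1[N:6](C)[N:8](C)[N:2](C(C)=O)[CH2:4]1`

The two reactions shown share their class: either one, taken from left to right as drawn, is a 1,3-dipolar cycloaddition of an azimine to an alkene.

One change separates the two: the methoxycarbonyl member carries a methoxycarbonyl group on C1 of the alkene, the methoxy member a methoxy group there. Note to self: that group sits right on an atom whose bonds change, on both sides of the arrow. C1 is an alkene carbon on the left, double-bonded to the methylene end C4; on the right it is a ring carbon with the group still attached, bonded to N6 and C4. The left-hand side of each reaction is two molecules: that alkene and the same azimine, a chain of three nitrogens. N2 carries an acetyl group and a formal negative charge, the central N8 a methyl group and a formal positive charge, N6 a methyl group and a double bond to N8. The right-hand side is one neutral molecule, a five-membered ring of C1, N6, N8, N2 and C4. New in it are N6-C1 and N2-C4. Two double bonds are gone: N6-N8 drops to a single bond, and C1-C4 drops to a single bond.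

The four numbers rest on the structures optimised at B3LYP-D3(BJ)/def2-SVP; both reaction energies are defined alike: the difference between the separate, relaxed molecules of the two sides, with the left-hand side subtracted; lower means further towards the negative; at 1.0 kcal/mol or less apart, two reaction energies are too close to call; only the level changes; the reaction energies stay electronic and in the gas phase. The reaction energies at B3LYP-D3(BJ)/def2-SVP are -48.0 kcal/mol (the methoxycarbonyl member) and -45.5 kcal/mol (the methoxy member); the difference comes to 2.5 kcal/mol, and the lower value belongs to the methoxycarbonyl member. At ωB97M-V/def2-TZVP the reaction energy of the methoxycarbonyl member is -49.4 kcal/mol and that of the methoxy member -47.2 kcal/mol: a difference of 2.2 kcal/mol, and the methoxycarbonyl member lies lower. The difference, the methoxy member's reaction energy less the methoxycarbonyl member's, is itself a reaction energy: that of a formal exchange, the methoxy member's reaction run forwards and the methoxycarbonyl member's run backwards. The step from B3LYP-D3(BJ)/def2-SVP to ωB97M-V/def2-TZVP changes the reaction energy of the methoxycarbonyl member by -1.4 kcal/mol and that of the methoxy member by -1.7 kcal/mol: the difference goes from +2.5 kcal/mol to +2.2 kcal/mol, a change of 0.3 kcal/mol. Within the class (300 counted pairs from 222 reactions), this change of level shifts a reaction energy by 1.4 kcal/mol and the difference within a pair by 0.8 kcal/mol, median sizes; in eight pairs out of ten the difference changes by at most 1.4 kcal/mol; ranking is possible at B3LYP-D3(BJ)/def2-SVP for 235 pairs: at ωB97M-V/def2-TZVP the ranking comes out the same in 214, opposite in none, too close to call in 21; this pair is one of the pairs counted for the class. In the case of one more pair from this class, no correction is applied: the difference at B3LYP-D3(BJ)/def2-SVP is taken over at ωB97M-V/def2-TZVP, and eight times out of ten that misses by 1.4 kcal/mol or less; of the 235 ranked pairs the ranking survives in 214; for a single reaction energy the median shift is 1.4 kcal/mol: above a difference's 0.8 kcal/mol, yet under twice that; what is measured is the change of level, not the error of either level. Held against that rule, this pair's difference changes by 0.3 kcal/mol, within the rule's 1.4 kcal/mol; and the methoxycarbonyl member keeps the lower reaction energy from B3LYP-D3(BJ)/def2-SVP to ωB97M-V/def2-TZVP.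

How often such an estimate holds was counted on some computed cases of the class; for further cases it may hold less often.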